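`c1cc(-c2ccoc2)[n:3][c:5]([N:9]=[N+:7]=[N-:1])c1>>c1cc(-c2ccoc2)[n:3]2[n:1][n:7][n:9][c:5]2c1`

`c1ccc(Oc2ccc[c:5]([N:9]=[N+:7]=[N-:1])[n:3]2)cc1>>c1ccc(Oc2ccc[c:5]3[n:9][n:7][n:1][n:3]23)cc1`

The two reactions shown share their class: either one, taken from left to right as drawn, is an azide-tetrazole ring closure.

Same in the 3-furyl member and the phenoxy member: a pyridine ring with an azide chain on C5, where C5 is bonded to the ring nitrogen N3. The chain runs N9, N7, N1, with N9 on C5 and N1 at the free end. Left-hand side of each: that open chain, drawn with a plus charge on N7 and a minus charge on N1. Right-hand side of each: no formal charges, and N1 bonded to N3. So N3-N1 forms, the one new bond between atoms that are unbonded on the left. Nothing is gone: each pair of atoms bonded on the left is bonded on the right. C5-N9 gains double-bond character. The right-hand side has a five-membered tetrazole ring fused to the six-membered ring, sharing one edge. N3 and C5 are the two shared atoms.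

The one group that is changed sits on the other ring carbon bonded to N3. In the 3-furyl member it is a furan ring, joined there by a carbon-carbon bond. In the phenoxy member an oxygen joins that carbon to a phenyl ring. On the left-hand side the group is next to N3, the ring nitrogen. On the right-hand side it is next to N3 as well, now a ring-fusion atom carrying the new bond.

Structures are not part of the comparison: reactants and products are those optimised at B3LYP-D3(BJ)/def2-SVP for both levels; right-hand side less left-hand side, taken between the reactant and the product, each at its lowest located minimum: that is either member's reaction energy; what is compared throughout is the electronic reaction energy in the gas phase; lower means further towards the negative; at 1.0 kcal/mol or less apart, two reaction energies are too close to call.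

For the reaction energy at B3LYP-D3(BJ)/def2-SVP the calculation returns 0.0 kcal/mol for the 3-furyl member and 8.3 kcal/mol for the phenoxy member, so that the 3-furyl member lies 8.3 kcal/mol lower.

At B3LYP-D3(BJ)/def2-TZVP the 3-furyl member shows a reaction energy of 0.3 kcal/mol, the phenoxy member one of 7.8 kcal/mol: the 3-furyl member is lower in reaction energy by 7.5 kcal/mol.

Run the phenoxy member's reaction forwards and the 3-furyl member's backwards, on paper: the energy of that exchange is the phenoxy member's reaction energy less the 3-furyl member's.

The step from B3LYP-D3(BJ)/def2-SVP to B3LYP-D3(BJ)/def2-TZVP changes the reaction energy of the 3-furyl member by +0.3 kcal/mol and that of the phenoxy member by -0.5 kcal/mol; with its sign, the difference is +8.3 kcal/mol before and +7.5 kcal/mol after the change, 0.8 kcal/mol apart.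

From 391 reactions of this class 447 pairs were formed and counted: by size, reaction energies shift by 0.1 kcal/mol in the median and differences change by 0.1 kcal/mol; eight in ten differences change by no more than 0.3 kcal/mol; a lower member can be named at B3LYP-D3(BJ)/def2-SVP in 162 pairs: at B3LYP-D3(BJ)/def2-TZVP the same member is lower in 153, the other in none, and the call is too close in 9; the pairs counted for the class include this pair.

Given a further pair from this class, the difference at B3LYP-D3(BJ)/def2-SVP serves as the estimate at B3LYP-D3(BJ)/def2-TZVP, to within 0.3 kcal/mol eight times out of ten; the ranking is kept in 153 of 162 ranked pairs; here the difference is no steadier than a single reaction energy, whose median shift is 0.1 kcal/mol against 0.1 kcal/mol; the counts compare one setting with the other and give no verdict on either level.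

For this pair the rule is off by 0.8 kcal/mol, a miss outside the 0.3 kcal/mol that covers eight pairs in ten; at B3LYP-D3(BJ)/def2-SVP as at B3LYP-D3(BJ)/def2-TZVP, the lower reaction energy belongs to the 3-furyl member.

How often such an estimate holds was counted on some computed cases of the class; for further cases it may hold less often.

The reaction energies are better taken from ωB97M-V/def2-TZVP, which on the same geometries gives -4.7 kcal/mol for the 3-furyl member and +2.3 kcal/mol for the phenoxy member. In electronic energy the step for the 3-furyl member is therefore downhill, not uphill.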